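At the reactant end of the path stand two partners: propyne, `[CH:7]#[C:9]C`, and the sulfenic acid `COC(=O)C[S:5][OH:1]`. Read them the way you read any scheme, atom by atom. In propyne, C7 is the terminal alkyne carbon and carries its own hydrogen, and C9 is the inner alkyne carbon and carries the methyl group. In the acid, S5 is bonded to O1 and to the methylene carbon next to the ester group, and O1 holds H1. The whole step, with its labels, is `C[C:9]#[CH:7].COC(=O)C[S:5][OH:1]>>COC(=O)C[S@:5](/[CH:7]=[CH:9]/C)=[O:1]`. As drawn, from left to right, this step is a syn addition of a sulfenic acid to an alkyne over five centres, giving the vinyl sulfoxide.

Compare the two sides. Two bonds form, C9-H1 and C7-S5, and one breaks, O1-H1. So H1 leaves O1 and ends up on C9, while S5 gets a new bond to C7 and keeps O1 as its sulfoxide oxygen. Sulfur lands on the terminal carbon, the hydrogen on the inner one. C7 and C9 are joined by a triple bond on the left and a double bond on the right, and S5-O1 goes from a single bond to a double bond.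

The path runs in one stage. Three bonds are worth tracking, each by its length and its bond order. By bond order is meant the Wiberg bond order in the IAO basis. Here the level is B3LYP-D3(BJ)/def2-SVP in the gas phase, energies are told in electronic energy and a barrier is measured from the complex of the two partners, save where something else is named.

Start with the three labelled pairs: H1 with C9, S5 with C7, O1 with H1. Once 3% of the stretch of the path in which the bonds change lies behind, the electronic energy at B3LYP-D3(BJ)/def2-SVP in the gas phase has come to 11.2 kcal/mol above the complex of the two partners; C9-H1 measures 1.91 Å (bond order 0.07), C7-S5 measures 2.70 Å (0.09), O1-H1 measures 0.99 Å (0.79).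

Where, on the way of H1 from O1 to C9, does the transition state lie? The transition state lies at 40% of the stretch of the path in which the bonds change. And how high is the barrier to moving H1 and joining S5 to C7? Here the climb comes to a barrier of 22.5 kcal/mol at B3LYP-D3(BJ)/def2-SVP in the gas phase, in electronic energy, above the complex of the two partners. Beside it stands a barrier of 26.3 kcal/mol at ωB97M-V/def2-TZVP//B3LYP-D3(BJ)/def2-SVP in the gas phase, in electronic energy, above the complex of the two partners. How much of the change in O1-H1, C9-H1 and C7-S5 is done there? The three forming and breaking bonds have made 42% of their change in bond order at the transition state, on average: by that measure (under 40% early, over 60% late) it is central; where it lies on the way, in per cent of the stretch, is another measure.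

Do O1-H1 and C9-H1 change one after the other, or as a pair? Along the path O1-H1 and C9-H1 change together. And at the transition state, is one of these two bonds ahead of the other? At the transition state, O1-H1 and C9-H1 are about equally far along. At what point of the stretch does each of the three bonds reach the middle of its change? C9-H1 has made half of its change by 42% of the stretch of the path in which the bonds change; C7-S5 has made half of its change by 42% of that stretch; O1-H1 has made half of its change by 42% of that stretch.

Turn next to H1, between O1 and C9, and to C7-S5. Once 50% of the stretch of the path in which the bonds change lies behind, the electronic energy at B3LYP-D3(BJ)/def2-SVP in the gas phase has come to 17.9 kcal/mol above the complex of the two partners; C9-H1 measures 1.16 Å (bond order 0.68), C7-S5 measures 2.33 Å (0.56), O1-H1 measures 1.49 Å (0.21).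

At 50% of that stretch the path is not yet at its end: the energy there lies 30.4 kcal/mol above the minimum at the product end of the path. For the whole step the calculation gives a -12.5 kcal/mol reaction energy at B3LYP-D3(BJ)/def2-SVP in the gas phase, in electronic energy, between the minima at the two ends of the path.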